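In the nitrile oxide `C=C[C:3]#[N+:7][O-:8]`, the carbon end C3 carries a vinyl group. C3 is triply bonded to N7, which bears the formal positive charge, and N7 is joined to O8, which bears the formal negative charge. The second molecule, the nitroalkene `O=[N+]([O-])/[CH:9]=[CH:6]/C1CC1`, has C9 and C6 as the two carbons of its double bond, each with one hydrogen. C9 carries the nitro group through the nitro nitrogen, and C6 carries a cyclopropyl group, a ring of three carbons attached through one of them. The nitro and cyclopropyl groups stand on opposite sides of the double bond, the (E) arrangement as drawn. In the reaction, the carbon end of the nitrile oxide meets the cyclopropyl-bearing carbon and its oxygen end meets the nitro-bearing carbon: C3-C6 forms and O8-C9 forms in the same step, while C3-N7 drops to a double bond and C6-C9 drops to a single bond. At the transition state, the reacting atoms C3, N7, O8, C9 and C6 form a ring of five atoms. The product `C=C[C:3]1=[N:7][O:8][C@H:9]([N+](=O)[O-])[C@H:6]1C1CC1` is an isoxazoline, a ring of five atoms in the sequence C3, N7, O8, C9, C6. C3 is doubly bonded to N7 in this ring and keeps the vinyl group, whose double bond is unchanged. N7 and O8 carry no formal charge in the product. C9, the ring carbon bonded to O8, keeps the nitro group. C6, the ring carbon bonded to C3, keeps the cyclopropyl group, with its ring of three carbons intact. C9 and C6 each keep their hydrogen, and both are stereocentres in the product as drawn.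

37 reactions that we have computed ourselves make up a card of this reaction's class: each, as drawn, a 1,3-dipolar cycloaddition of a nitrile oxide to an alkene, each with a path that joins its two ends; all of them pair a nitrile oxide with an (E)-1,2-disubstituted alkene, come from parent structures in which the group on the nitrile oxide's carbon and the (E) group on the beta carbon of the nitroalkene are varied, and have 13 to 16 non-hydrogen atoms in all. At ωB97M-V/def2-TZVP//B3LYP-D3(BJ)/def2-SVP in the gas phase, all energies are electronic; a barrier counts from the separated molecules. From 8.7 kcal/mol to 14.1 kcal/mol run the middle eight tenths of the card's barriers; the median of all is 11.5 kcal/mol. With each member left out in turn, the median of the others misses its barrier by 1.8 kcal/mol on the mean and comes within two kcal/mol for 65% of them. For this reaction the estimate, the median of the other members, is 11.5 kcal/mol. The calculation gives a barrier of 15.7 kcal/mol. That lies over the upper end of the span of the card's middle eight tenths. The estimate came out 4.2 kcal/mol too low, a miss larger than the card's mean error of 1.8 kcal/mol. At the saddle point, C3-C6 measures 2.10 Å to 2.23 Å in eight of ten of the card's reactions, 2.19 Å by the card's estimate and 2.10 Å in the calculation; O8-C9 measures 2.22 Å to 2.42 Å in eight of ten of the card's reactions, 2.31 Å by the card's estimate and 2.30 Å in the calculation. Judged by how far the bond changes have come, the transition state is early.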